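What happens to the atoms in `[CH:4]#[N+:7][CH2-:1].CCOC(=O)/[CH:3]=[CH:9]/C>>CCOC(=O)[C@H:3]1[CH:4]=[N:7][CH2:1][C@@H:9]1C`, and how far along its path does the saddle point of this step lie?

Two bonds have to be made, C4-C3 and C1-C9, and the drawn double bond C3-C9 drops to a single bond. The step drawn here, read from left to right, is a 1,3-dipolar cycloaddition of a nitrile ylide to an alkene.

Take the two partners one at a time. The ylide is a chain of three heavy atoms: C4, N7 and C1. C4 carries one hydrogen and is joined to N7 by a triple bond. N7 carries the formal positive charge. C1 is a methylene end, carries the formal negative charge and is joined to N7 by a single bond.

The alkene is ethyl crotonate, and its double bond joins C3 and C9. C3 carries one hydrogen and the ester group, whose carbonyl carbon is bonded directly to C3. C9 carries one hydrogen and a methyl group. As drawn, the ester group and the methyl group stand on opposite sides of that double bond.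

Each alkene carbon therefore meets one end of the ylide. The hydrogen-bearing C4 pairs with the ester-bearing C3, and the methylene end C1 pairs with the methyl-bearing C9.

The product is a neutral molecule with a ring of five atoms. Going round it from C3, one passes C4, N7, C1 and C9, and C9 is bonded back to C3. Between C4 and N7 the product has a double bond where the ylide has a triple one, and the formal charges on N7 and C1 are gone. C1 is now a methylene group between N7 and C9. C4 keeps its one hydrogen and stands next to the ester-bearing C3. C3 still carries the ester group and its hydrogen, C9 still carries the methyl group and its hydrogen, and the product is drawn with both of these carbons as stereocentres. The ester group itself and the methyl group stay as drawn on both sides. Every atom of the two partners is found in the product.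

At B3LYP-D3(BJ)/def2-SVP in the gas phase: electronic energies, counted from the complex of the two partners; a bond's progress is the share made of its change in Wiberg bond order between the path's two ends. This step's barrier is 8.3 kcal/mol and its reaction energy -60.1 kcal/mol. The saddle point in numbers: C4-C3 2.49 Å (bond order 0.19) and C1-C9 2.36 Å (bond order 0.28). At the saddle point the two forming bonds have come 24% of their way on the mean; its class, 166 steps computed alike, has a median of 23%, with eight of ten from 17% to 27%: this step lies inside that span. Up to a reaction energy of -61.9 kcal/mol, their median, these steps make up the more downhill half, with saddle points at a median of 22%; the other half at 24%: in this class the bonds have come less far at the saddle points of the more downhill steps; this step is of the less downhill half. Three classes computed alike, in the order of their median reaction energies, each with that median and with the median of how far the bonds have come at its saddle points: this step's own class, 166 steps: -61.9 kcal/mol, 23%; 120 steps of the kind a propargyl Claisen-type [3,3]-sigmatropic rearrangement to an allene: -24.9 kcal/mol, 38%; 632 steps of the kind an electrocyclic ring opening of a cyclobutenone to a vinylketene: -1.5 kcal/mol, 59%. On a next step of this step's class allow for 6 points to either side of the class's median: eight of ten or more of its steps lie within that; less far the more downhill that next step is. For steps of this kind the more reliable ωB97M-V/def2-TZVP puts the reaction energy about 8 kcal/mol lower than B3LYP-D3(BJ)/def2-SVP does, which would make it about -68 kcal/mol for this step. At ωB97M-V/def2-TZVP the median reaction energy for this step's class would be about -70 kcal/mol in place of -61.9 kcal/mol.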